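What does this step do to its atoms, and what margin should I keep on a further step of its class?

Start with the groups on the reacting atoms, as drawn: `COC(=O)[N-:9][N+:4](C)=[CH2:5].Br[C:1]#[CH:3]>>COC(=O)[N:9]1[N:4](C)[CH2:5][C:1](Br)=[CH:3]1`. The left-hand molecule holds two bonded nitrogens. N9 carries the formal negative charge and a methoxycarbonyl group. N4 carries the formal positive charge and a methyl group, and it is double-bonded to C5, a methylene end. The right-hand molecule is a terminal alkyne: C1 bears the bromine, C3 bears the hydrogen, and a triple bond joins them.

The step drawn here, read from left to right, is a 1,3-dipolar cycloaddition of an azomethine imine to an alkyne.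

The product side holds one neutral molecule with a five-membered ring. Two bonds form. C5-C1 is a new bond that joins the methylene end to the carbon bearing bromine, and N9-C3 is a new bond that joins the nitrogen bearing the methoxycarbonyl group to the carbon bearing hydrogen. C5-N4 drops to a single bond, and C1-C3 drops to a double bond. Both formal charges are gone from the two nitrogens.

Each reaction energy is taken between the separate, relaxed molecules of the two sides; all energies are electronic energies in the gas phase; the geometries come from B3LYP-D3(BJ)/def2-SVP and stay the same at both levels. For this step the calculation gives a reaction energy of -73.4 kcal/mol at B3LYP-D3(BJ)/def2-SVP and of -71.9 kcal/mol at ωB97M-V/def2-TZVP: a shift of +1.5 kcal/mol. For this class (137 counted steps), the same change of level shifts the reaction energy by +1.7 kcal/mol in the median, by +0.7 kcal/mol to +2.8 kcal/mol in eight of ten; among those counted, this step lies inside that span. On a further step of the class, add 1.7 kcal/mol to the value at B3LYP-D3(BJ)/def2-SVP, and the result estimates that step's reaction energy at ωB97M-V/def2-TZVP; 1.1 kcal/mol is the margin, as far as that span reaches from the median; that margin is on the change of level alone. On this step: -73.4 kcal/mol plus 1.7 kcal/mol gives -71.7 kcal/mol, against -71.9 kcal/mol at ωB97M-V/def2-TZVP; the two values lie 0.2 kcal/mol apart, inside the margin.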